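From the drawn step `CCN1[CH2:5][CH:1]=[CH:7][CH2:6]1>>CCn1[cH:5][cH:1][cH:7][cH:6]1.[H][H]` one would expect a symmetric event, with the ring nitrogen and its ethyl group set between the two saturated ring carbons C6 and C5. As drawn, from left to right, this step is a loss of dihydrogen from a five-membered ring (a 1,4-elimination across the ring).

The structures fix the bookkeeping. The ring has five atoms: the nitrogen, C5, C1, C7 and C6. C5 bears H5, C6 bears H6, and C1 and C7 share the ring double bond. The bonds H5-C5 and C6-H6 break and H5-H6 forms, so one hydrogen molecule leaves. C5-C1 and C7-C6 gain double-bond character, and C1-C7 drops to a single bond. What remains is `CCn1cccc1`, beside `[H][H]`.

The forecaster reasoned that both carbon-hydrogen bonds would break to the same extent and that their lengths at the transition state would be equal. It expected the ethyl group to act as a spectator. The forecaster reasoned that two strong carbon-hydrogen bonds would have to stretch before the new hydrogen-hydrogen bond gave much energy back. It also thought that the nitrogen lone pair should help by delocalizing into the forming pi system. The forecaster judged that these two effects would set the height of the barrier. It reasoned that bond breaking and bond making would be balanced at the saddle point, and it concluded that the transition state would be central.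

The energies come next, and their convention needs stating at the outset: barriers are counted from the minimum at the reactant end of the path; unless something else is named they are given in free energy (harmonic, 1 atm), in the gas phase, at ωB97M-V/def2-TZVP//B3LYP-D3(BJ)/def2-SVP. Two continuum treatments can be set beside the bare molecule ahead of any absolute height. Going from the gas phase to a conductor-like polarizable continuum model of acetonitrile at B3LYP-D3(BJ)/def2-SVP, in electronic energy, lowers the barrier, counted from the reactant at its lowest located minimum, by 1.3 kcal/mol. Going from the gas phase to a conductor-like polarizable continuum model of toluene at B3LYP-D3(BJ)/def2-SVP, in electronic energy, moves the barrier, counted from the reactant at its lowest located minimum, by 0.7 kcal/mol, which counts as about the same.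

The absolute height can now be taken up across several functionals. Keeping the structures of the saddle point and of the minima on both sides as B3LYP-D3(BJ)/def2-SVP gave them, the barrier in free energy (harmonic, 1 atm) above the minimum at the reactant end of the path in the gas phase is 41.4 kcal/mol at B3LYP-D3(BJ)/def2-SVP, 45.9 kcal/mol at B3LYP/6-31G(d), 44.9 kcal/mol at M06-2X/6-311+G(d,p), 40.7 kcal/mol at PBE0-D3(BJ)/def2-TZVP and 43.7 kcal/mol at ωB97M-V/def2-TZVP. The blind forecast of 46.0 kcal/mol for the barrier in free energy (harmonic, 1 atm) above the minimum at the reactant end of the path at ωB97M-V/def2-TZVP//B3LYP-D3(BJ)/def2-SVP in the gas phase was 2.3 kcal/mol too high. For the step as a whole, the calculation arrives at a reaction energy of -5.8 kcal/mol in free energy (harmonic, 1 atm) between the minima at the two ends of the path at ωB97M-V/def2-TZVP//B3LYP-D3(BJ)/def2-SVP in the gas phase.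

The geometry of the saddle point is the next question. This structure has a single imaginary frequency of 1641i cm-1, and the path has a single stage. Starting on the C5 side of the ring, the optimised reactant has H5-C5 at 1.12 Å at the reactant end of the path. The saddle point then has H5-C5 at 1.50 Å at the transition state. The forecast of 1.45 Å for H5-C5 was 0.05 Å too short, which counts as a hit.

The C6 side comes next, and the reactant structure there has C6-H6 at 1.12 Å at the reactant end of the path. The saddle point carries C6-H6 at 1.50 Å at the transition state. The forecast of 1.45 Å for C6-H6 was 0.05 Å too short, which counts as a hit. The new bond between the two departing hydrogens appears with H5-H6 at 1.12 Å, on the way to H5-H6 at 0.76 Å at the product end of the path.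

A second measure now joins the lengths: the charges are IAO charges and the bond orders are of Wiberg's kind, in the IAO basis, at B3LYP-D3(BJ)/def2-SVP. For the three bonds that are made or broken, the saddle point has an H5-C5 bond order of 0.48 at the transition state, a C6-H6 bond order of 0.48 and an H5-H6 bond order of 0.39. Inside the ring, the same structure has a C5-C1 bond order of 1.21, a C7-C6 bond order of 1.21 and a C1-C7 bond order of 1.67.

The charges on the departing atoms can be followed along the path. One hydrogen starts as H5 with a charge of 0.09 e at the reactant end of the path and appears as H5 with a charge of -0.02 e at the transition state. Its carbon starts as C5 with a charge of -0.13 e at the reactant end of the path and appears as C5 with a charge of -0.09 e at the transition state. On the opposite side of the ring, the hydrogen starts as H6 with a charge of 0.10 e at the reactant end of the path and appears as H6 with a charge of -0.02 e at the transition state. The carbon there starts as C6 with a charge of -0.13 e at the reactant end of the path and appears as C6 with a charge of -0.09 e at the transition state.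

The motion across the saddle point adds a further view. H5-H6 makes up 59% of the stretching of the three forming and breaking bonds in the imaginary mode. H5-C5 makes up 21% of the stretching of the three forming and breaking bonds in the imaginary mode. C6-H6 makes up 21% of the stretching of the three forming and breaking bonds in the imaginary mode. Along the path H5-C5 and C6-H6 change together. Along the path H5-C5 and H5-H6 change together.

What remains is the position of the saddle point on the path. H5-C5 stands at 48% of its change in bond order at the transition state. C6-H6 stands at 48% of its change in bond order. H5-H6 stands at 39% of its change in bond order. On average the three forming and breaking bonds stand at 45% of their change in bond order. The calculation also assigns the structure a synchronicity of 0.94 at the transition state. The blind forecast that the transition state would be central holds: the saddle point is central.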